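In the reactant `C/[C:7](N)=[CH:3]\C[C:2](=O)[CH:4](C)C` the carbon-carbon double bond C7-C3 carries a methyl group and an amino group on C7 and a single hydrogen on C3. One methylene group separates C3 from the carbonyl carbon C2, and C2 in turn holds the isopropyl carbon C4 with its two methyl groups. In the product `C[C:7](N)([CH:3]1C[C:2]1=O)[CH:4](C)C` the isopropyl group stands on C7, which keeps its methyl and amino groups and is now bonded to four non-hydrogen atoms. C3, the methylene carbon and C2 make up a three-membered ring that still bears the carbonyl oxygen on C2. Reading the one structure against the other gives the bonds that change. C4-C2 breaks, so the isopropyl group leaves the carbonyl carbon. C4-C7 forms, which places that group on the amino-bearing carbon. C2-C3 forms, which closes the small ring. C7-C3 drops to a single bond. All four changes belong to one step, and at the saddle point the reacting atoms C2, C3, C7 and C4 form a ring of four atoms. What does it cost to move an alkyl group across such a ring, and what does the product end of the path cost against the reactant end? A convention comes before any energy: unless something else is named, an energy here is an electronic energy at B3LYP-D3(BJ)/def2-SVP in the gas phase, and a barrier is counted from the minimum at the reactant end of the path. The saddle point and the minima on both sides were optimised at B3LYP-D3(BJ)/def2-SVP, and every other level enters as a single point on those structures. At the geometry's own level the calculation finds a barrier of 91.6 kcal/mol in electronic energy above the minimum at the reactant end of the path at B3LYP-D3(BJ)/def2-SVP in the gas phase. The product end of the path gives a reaction energy of 32.0 kcal/mol in electronic energy between the minima at the two ends of the path at B3LYP-D3(BJ)/def2-SVP in the gas phase. How does the barrier read once the dispersion term is left out? The result is a barrier of 94.6 kcal/mol in electronic energy above the minimum at the reactant end of the path at B3LYP/def2-SVP//B3LYP-D3(BJ)/def2-SVP in the gas phase, with a reaction energy of 34.1 kcal/mol in electronic energy between the minima at the two ends of the path at B3LYP/def2-SVP//B3LYP-D3(BJ)/def2-SVP in the gas phase. Put as a difference, at B3LYP-D3(BJ)/def2-SVP, in electronic energy, the D3(BJ) dispersion term lowers the barrier, counted from the minimum at the reactant end of the path, by 2.9 kcal/mol. Next in line stands a level with another functional and the triple-zeta basis set. It yields a barrier of 95.9 kcal/mol in electronic energy above the minimum at the reactant end of the path at M06-2X/def2-TZVP//B3LYP-D3(BJ)/def2-SVP in the gas phase, and a reaction energy of 29.4 kcal/mol in electronic energy between the minima at the two ends of the path at M06-2X/def2-TZVP//B3LYP-D3(BJ)/def2-SVP in the gas phase. As for the shift, set against B3LYP-D3(BJ)/def2-SVP, M06-2X/def2-TZVP//B3LYP-D3(BJ)/def2-SVP raises the barrier, counted from the minimum at the reactant end of the path, by 4.3 kcal/mol, both in electronic energy in the gas phase. The remaining level keeps that basis set with a third functional. Here the step has a barrier of 97.6 kcal/mol in electronic energy above the minimum at the reactant end of the path at ωB97M-V/def2-TZVP//B3LYP-D3(BJ)/def2-SVP in the gas phase, beside a reaction energy of 29.8 kcal/mol in electronic energy between the minima at the two ends of the path at ωB97M-V/def2-TZVP//B3LYP-D3(BJ)/def2-SVP in the gas phase. Set against B3LYP-D3(BJ)/def2-SVP, ωB97M-V/def2-TZVP//B3LYP-D3(BJ)/def2-SVP raises the barrier, counted from the minimum at the reactant end of the path, by 6.0 kcal/mol, both in electronic energy in the gas phase.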